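Notes for later, reading the drawing `C[n:5]1[n:9][n:2][c:7](-c2ccccc2Br)[n:8]1>>C[N-:5][N+:8]#[C:7]c1ccccc1Br.[N:9]#[N:2]`: a methyl group sits on N5, and C7 carries a phenyl ring with bromine on the ring carbon next to the one bonded to C7.

As drawn, from left to right, this step is a loss of dinitrogen from a 2-substituted tetrazole to a nitrile imine.

The left side is a single molecule, `C[n:5]1[n:9][n:2][c:7](-c2ccccc2Br)[n:8]1`, a five-membered ring of four nitrogens and one carbon. Going round it from N5, the ring atoms are N9, N2, C7 and N8, and N8 closes back onto N5. N8, N9 and N2 bear no substituent. The right side has two molecules. One is the open chain `C[N-:5][N+:8]#[C:7]c1ccccc1Br`, with the methyl group on N5, N5 bonded to N8, N8 bonded to C7, and the bromophenyl group on C7. The other is `[N:9]#[N:2]`, made of N9 and N2. Two bonds break: C7-N2 and N5-N9. No pair of atoms that was apart in the ring ends up bonded. What is new on the product side is how two ring bonds are drawn: C7-N8 is a triple bond, and N9-N2 is a triple bond. The ring as drawn carries no formal charge, whereas the chain has a minus on N5 and a plus on N8.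

One set of geometries, optimised at B3LYP-D3(BJ)/def2-SVP, serves both levels; the energies are electronic, in the gas phase; reaction energies are differences between the separate, relaxed molecules of the two sides. This step's reaction energy is 20.8 kcal/mol at B3LYP/def2-SVP and 23.9 kcal/mol at B3LYP-D3(BJ)/def2-SVP; that is a shift of +3.1 kcal/mol. For this class (274 counted steps), shifts run from +2.9 kcal/mol to +4.3 kcal/mol in eight cases of ten, with a median of +3.6 kcal/mol; among those counted, this step lies inside that span. As to a further step of the class, the reaction energy at B3LYP-D3(BJ)/def2-SVP is estimated as the one at B3LYP/def2-SVP plus 3.6 kcal/mol, with a margin of 0.7 kcal/mol, that span's farthest reach from its median; that margin is on the change of level alone. On this step: 20.8 kcal/mol plus 3.6 kcal/mol gives 24.4 kcal/mol; the value computed at B3LYP-D3(BJ)/def2-SVP is 23.9 kcal/mol, a gap of 0.5 kcal/mol, inside the margin.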